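Look with me at what sits around the reacting atoms. Here is the acetoxymethyl member as drawn: `CC[B:6](CC)[CH2:7][C:4](COC(C)=O)=[O:2]>>CC[B:6](CC)[O:2][C:4](COC(C)=O)=[CH2:7]`. You see a boron, B6, carrying two ethyl groups and bonded to the methylene carbon C7. C7 is bonded to the carbonyl carbon C4, and C4 holds the carbonyl oxygen O2 and an acetoxymethyl group. Now the other member: `CC[B:6](CC)[CH2:7][C:4](c1ccncc1)=[O:2]>>CC[B:6](CC)[O:2][C:4](c1ccncc1)=[CH2:7]`. What has changed? Only the group on C4, a 4-pyridyl ring this time. And which bonds change? B6-O2 forms and B6-C7 breaks, while C7-C4 rises to a double bond and C4-O2 drops to a single bond. Boron moves from carbon to oxygen. Where does the varied group stand relative to all this? C4 keeps the same three neighbours, and the group sits on it, one atom away from both C7 and O2.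

What would you predict from the structures alone? The forecaster pictured B6 partly bound to both C7 and O2 in the transition state. It reasoned that negative charge would gather on C7 as its bond to boron loosened. The forecaster argued, mistakenly, that the 4-pyridyl ring would spread that charge through conjugation with C4 and C7; in this enolate-like unit, conjugation can spread such a charge onto O2, but not into a ring on the middle carbon, C4. The acetoxymethyl arm should offer no conjugation, and it should lower the basicity of O2 by induction. The forecaster expected the 4-pyridyl member to have the lower barrier, and it guessed a size for the gap.

Unless something else is named, an energy here is an electronic energy at ωB97M-V/def2-TZVP on geometries from B3LYP-D3(BJ)/def2-SVP in the gas phase and a barrier is counted from the reactant at its lowest located minimum. On the order of the two members: the blind forecast that the 4-pyridyl member would have the lower barrier holds: the barrier in electronic energy above the reactant at its lowest located minimum at ωB97M-V/def2-TZVP//B3LYP-D3(BJ)/def2-SVP in the gas phase for the 4-pyridyl member, 8.5 kcal/mol, is lower than that for the acetoxymethyl member, 11.7 kcal/mol. The blind forecast of 2.0 kcal/mol for the gap by which the 4-pyridyl member would lie below the other, both barriers taken in electronic energy above the reactant at its lowest located minimum at ωB97M-V/def2-TZVP//B3LYP-D3(BJ)/def2-SVP in the gas phase, came out 1.2 kcal/mol too small, which counts as a hit. Side by side in the calculation, the barrier in electronic energy above the reactant at its lowest located minimum at ωB97M-V/def2-TZVP//B3LYP-D3(BJ)/def2-SVP in the gas phase of the acetoxymethyl member lies 3.2 kcal/mol above that of the 4-pyridyl member.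

Now go to each transition state. The change sits on C4, and O2 and C7 are both its neighbours. Ask about B6-O2, then about B6-C7. By bond order is meant the Wiberg bond order in the IAO basis, at B3LYP-D3(BJ)/def2-SVP. At the transition state of the 4-pyridyl member, B6-O2 is further along than B6-C7. Turn to the acetoxymethyl group on C4: at the transition state of the acetoxymethyl member, B6-C7 is less advanced than B6-O2. How far have the bonds come, and how evenly do they change? The two members are about the same in the mean share of their change in bond order that the two forming and breaking bonds have made, the share of its change in bond order that B6-O2 has made, the share of its change in bond order that B6-C7 has made and the synchronicity, all at the transition state. Where on the path does the saddle point stand? The transition state is central in both members. And where does the step end, with boron on O2 in each product? The reaction energy in electronic energy between the reactant and the product, each at its lowest located minimum at ωB97M-V/def2-TZVP//B3LYP-D3(BJ)/def2-SVP in the gas phase for the acetoxymethyl member, -14.1 kcal/mol, is higher than that for the 4-pyridyl member, -16.5 kcal/mol. What does the level used for the geometries say of the two barriers? The barrier in electronic energy above the reactant at its lowest located minimum at B3LYP-D3(BJ)/def2-SVP in the gas phase for the acetoxymethyl member, 14.0 kcal/mol, is higher than that for the 4-pyridyl member, 9.0 kcal/mol.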